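In `CO[Si](OC)(OC)[C:6](=[CH2:8])[CH2:5][S@:9](C)=[O:1]>>CO[Si](OC)(OC)[C:6]([CH2:8][O:1][S:9]C)=[CH2:5]`, C8-O1 forms. C5-S9 breaks. As drawn, from left to right, this step is a [2,3]-sigmatropic rearrangement of an allylic sulfoxide or selenoxide (the Mislow-Evans type). The reactant `[CH2:8]=[C:6]([CH2:5][S@:9](C)=[O:1])[Si](OC)(OC)OC` is an allylic sulfoxide: S9 carries a methyl group and O1 and is bonded to C5, a methylene carbon joined to C6. C6 is an alkene carbon bearing a trimethoxysilyl group, and its double bond runs to the terminal methylene carbon C8. S9 is drawn with a defined configuration. C5 and C8 are the two ends of the allyl unit, with C6 at its centre. Within that unit, C6-C5 rises to a double bond and C8-C6 drops to a single bond. S9-O1 drops to a single bond. At the saddle point the reacting atoms C5, C6, C8, O1 and S9 form a ring of five atoms. In the product `[CH2:5]=[C:6]([CH2:8][O:1][S:9]C)[Si](OC)(OC)OC`, a methyl sulfenate ester, S9 has two neighbours, O1 and the methyl carbon, and C5 is the terminal methylene carbon of the alkene. As its zero a barrier has the reactant at its lowest located minimum; all barriers rest on electronic energies from B3LYP-D3(BJ)/def2-SVP; a solvent model enters by single points alone, on the geometries optimised in the gas phase. This step's barrier is 12.9 kcal/mol in the gas phase and 15.6 kcal/mol in a conductor-like polarizable continuum model of acetonitrile, a shift of +2.7 kcal/mol with the change of medium. With 157 steps of this class counted, this change of medium moves the barrier by +2.8 kcal/mol in the median; +1.9 kcal/mol to +3.4 kcal/mol covers eight of ten steps; this step belongs to those counted and lies within that span. If a further step of this class is in question, the barrier in the gas phase plus 2.8 kcal/mol serves as the estimate of the one in the conductor-like model of acetonitrile, in most cases within 0.9 kcal/mol, the span's greatest distance from the median; the margin takes up the spread of the shift: how near a continuum model comes to a real solvent is another matter. With this step's own numbers the rule reads 12.9 kcal/mol plus 2.8 kcal/mol, or 15.7 kcal/mol, beside 15.6 kcal/mol computed in the conductor-like model of acetonitrile; the two lie 0.1 kcal/mol apart, inside the margin; with nothing added the gap would be 2.7 kcal/mol.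

How often such an estimate holds was counted on some computed cases of the class; for further cases it may hold less often.

On the same geometries the more reliable ωB97M-V/def2-TZVP gives this step a gas-phase barrier of 24.8 kcal/mol.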